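Which bonds have to be made and broken in `C[C@H:5](c1ccoc1)[OH:8].CC(C)[CH:7]=[O:4]>>C[C:5](c1ccoc1)=[O:8].CC(C)[CH2:7][OH:4]`?

As drawn, from left to right, this step is an uncatalysed transfer of two hydrogens from an alcohol to a carbonyl group.

H5-C7 and H8-O4 form, while H5-C5 and O8-H8 break. C5-O8 rises to a double bond, and C7-O4 drops to a single bond. H5 passes from carbon to carbon, from C5 to C7. H8 passes from oxygen to oxygen, from O8 to O4.

What does the molecule that gives up these two hydrogens look like? It is the alcohol `C[C@H:5](c1ccoc1)[OH:8]`. C5 carries H5, the hydroxyl oxygen O8, a methyl group and a furan ring, and it is a stereocentre as drawn. The ring has five atoms, four carbons and one oxygen. It is joined to C5 through a ring carbon that has no bond to the ring oxygen, and none of its atoms is labelled.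

What does the molecule that takes them up look like? It is the aldehyde `CC(C)[CH:7]=[O:4]`. C7 carries one unnamed hydrogen, an isopropyl group and O4, and O4 bears no hydrogen.

What is new on the right-hand side? The ketone `C[C:5](c1ccoc1)=[O:8]` has lost the stereocentre: C5 now bears the methyl group, the furan ring and a doubly bonded O8. The primary alcohol `CC(C)[CH2:7][OH:4]` has gained a hydroxyl group: C7 now bears the former H5 beside its unnamed hydrogen and the isopropyl group, and O4 bears the former H8.

Gas phase, electronic energies, barriers from the separated molecules; the geometries come from B3LYP-D3(BJ)/def2-SVP.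

22.4 kcal/mol at B3LYP/def2-SVP, 16.4 kcal/mol at B3LYP-D3(BJ)/def2-SVP: this step's barrier moves by -6.0 kcal/mol between the two.

For that change the class's median is -4.9 kcal/mol over 38 steps computed alike; eight of ten lie between -7.0 kcal/mol and -4.0 kcal/mol; this step lies inside that span.

A next step of this class computed alike: its barrier at B3LYP/def2-SVP plus the class's median, give or take 2.1 kcal/mol, is what to expect at B3LYP-D3(BJ)/def2-SVP: it held in eight of ten or more of these steps.

For this step the sum is 17.5 kcal/mol and the barrier at B3LYP-D3(BJ)/def2-SVP 16.4 kcal/mol: 1.1 kcal/mol apart, within the allowance. This step's barrier is better taken from ωB97M-V/def2-TZVP, which on the same geometries gives 25.1 kcal/mol.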